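A: One bond has to be made and one has to be broken in `C1COC([C@@H:6]([CH2:3][CH:2]=[CH2:1])[CH:4]=[CH2:9])O1>>C1COC(/[CH:6]=[CH:4]/[CH2:9][CH2:1][CH:2]=[CH2:3])O1`: C1-C9 forms and C3-C6 breaks.

B: What links those four atoms in the reactant?

A: A chain of six carbons, read from one end as C1, C2, C3, C6, C4, C9. C1 and C2 carry one double bond, C3 is a methylene, C6 is the branch point, and C4 and C9 carry the other double bond.

B: So the new bond joins the two ends of that chain?

A: Yes. C1 and C9 are both terminal methylene carbons, and C3-C6, the bond that breaks, lies in the middle of the chain.

B: What does the product chain look like?

A: It runs from the ring through C6, C4, C9, C1 and C2 to C3. C9 and C1 are now adjacent methylenes, and C3 is the terminal methylene carbon. The count of double bonds is two on each side of the arrow, and neither stands where it stood.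

B: And the ring on C6?

A: It is a five-membered ring with two oxygens, and none of its bonds changes. Its carbon between the oxygens is bonded to C6 on both sides of the arrow.

B: Does the drawing show anything at C6 itself?

A: In the reactant, C6 bears four different groups: a hydrogen, C3, C4 and that ring carbon. It is a stereocentre as drawn. In the product, C6 is a doubly bonded carbon, and the ring and C9 stand trans across C6-C4.

B: How do the reacting atoms pass from one structure to the other?

A: At the transition state they form a ring of six atoms, a chair, and C1-C9 and C3-C6 change in the same step.

B: How high is the pass?

A: No structure was relaxed in a solvent: each number there rests on single points at the gas-phase geometries and is set against the gas phase; energies are electronic, at B3LYP-D3(BJ)/def2-SVP, the barrier counted from the minimum at the reactant end of the path; 0.5 kcal/mol or less counts as about the same. For this step the calculation finds a barrier of 31.9 kcal/mol in the gas phase.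

B: For acetonitrile, the conductor-like model raises the barrier by 0.5 kcal/mol; SMD raises it by 0.1 kcal/mol: both count as about the same as in the gas phase.

A: For toluene, the conductor-like model raises the barrier by 0.3 kcal/mol; SMD lowers it by 0.2 kcal/mol: both count as about the same as in the gas phase.

B: Acetonitrile and toluene leave the barrier about where the other does, 0.2 kcal/mol apart, both in the conductor-like model.

A: Charges are IAO charges.

B: The labelled atoms are the six chain carbons C1, C2, C3, C6, C4 and C9 as drawn: C1-C9 forms, C3-C6 breaks, C2-C3 and C6-C4 each rise to a double bond, and C1-C2 and C4-C9 each drop to a single bond.

A: Signs aside, the labelled atoms bear about as much charge at the transition state as at the reactant end of the path. In every 100 steps computed alike whose labelled atoms bear about as much charge, signs aside, at the transition state, acetonitrile in the conductor-like model lowers the barrier in 48, raises it in 17 and leaves it about the same in 35: this step belongs to the 35 with about the same barrier; in SMD acetonitrile leaves this step's barrier about the same.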